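The bond to be made in `C[C:5]#[N+:2][CH-:6]/[C:7](C1CC1)=[N:9]/C>>C[c:5]1[n:2][cH:6][c:7](C2CC2)[n:9]1C` is C5-N9; the bonds to be reworked are C5-N2, C6-C7 and C7-N9, and each of those three keeps its two atoms joined. As drawn, from left to right, this step is a ring closure of a C-imidoyl nitrile ylide to an imidazole.

What is the reactant, atom by atom? `C[C:5]#[N+:2][CH-:6]/[C:7](=[N:9]/C)C1CC1` is an open chain that runs C5, N2, C6, C7, N9. C5 carries a methyl group and is triply bonded to N2, which bears the formal positive charge. N2 is singly bonded to C6, a carbon with one hydrogen and the formal negative charge. C6 is singly bonded to C7. C7 carries a cyclopropyl group and is doubly bonded to N9, and N9 carries the second methyl group.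

Which atoms meet? C5 stands at one end of this chain and N9 at the other. C5-N9 forms between them.

What becomes of the other three bonds? C5-N2 drops to a double bond. C6-C7 rises to a double bond. C7-N9 drops to a single bond.

What stays as it is? The cyclopropyl group on C7, the hydrogen on C6 and both methyl groups come through as drawn, each on its own atom.

What is new in the product? `C[c:5]1[n:2][cH:6][c:7](C2CC2)[n:9]1C` holds a five-membered ring, closed by C5-N9, and it is drawn neutral, with formal charges on neither N2 nor C6. C5 now bears two nitrogens, N2 and N9. N9 now bears three carbons: its methyl group, C5 and C7.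

Counted from the reactant at its lowest located minimum: electronic energies, gas phase, geometries from B3LYP-D3(BJ)/def2-SVP throughout. The barrier of this step: 1.5 kcal/mol at B3LYP/def2-SVP; 1.5 kcal/mol at B3LYP-D3(BJ)/def2-SVP; the move, 0.0 kcal/mol. The class's own record, 40 steps computed alike: a median move of -0.9 kcal/mol, eight of ten from -1.3 kcal/mol to 0.0 kcal/mol: this step lies at the upper edge of that span. A next step of this class computed alike: its barrier at B3LYP/def2-SVP plus the class's median, give or take 0.9 kcal/mol, is what to expect at B3LYP-D3(BJ)/def2-SVP: it held in eight of ten or more of these steps. For this step the sum is 0.6 kcal/mol and the barrier at B3LYP-D3(BJ)/def2-SVP 1.5 kcal/mol: 0.9 kcal/mol apart, within the allowance; with nothing added the two barriers lie 0.0 kcal/mol apart; this step is itself among the 40 steps counted.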